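I start with the diene, `C/[CH:5]=[CH:8]/[CH:2]=[CH:4]/CO`. A methyl group sits on C5, one end of the diene. A hydroxymethyl group sits on C4, the other end. C5-C8 is a double bond, C2-C4 is a double bond, and C8-C2 joins them. The partner is the aldehyde, `C[CH:3]=[O:6]`. Its carbonyl is C3-O6, and a methyl group sits on C3.

Now the fork. Two bonds must form, one from each carbonyl atom to a diene end. The reacting atoms then make a ring of six atoms at the transition state. There are two ways to pair the ends. On paths 1 and 2, C5-C3 forms and C4-O6 forms. On paths 3 and 4, C4-C3 forms and C5-O6 forms. On all four, C8-C2 rises to a double bond. C5-C8 drops to a single bond. C2-C4 drops to a single bond. C3-O6 drops to a single bond.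

The bonds alone leave two pairs of paths. The names split each pair: paths 1 and 3 are endo, paths 2 and 4 are exo. The products are `C[C@@H]1O[C@H](CO)C=C[C@@H]1C` on path 1, `C[C@H]1C=C[C@@H](CO)O[C@@H]1C` on path 2, `C[C@H]1C=C[C@@H](CO)[C@@H](C)O1` on path 3 and `C[C@@H]1C=C[C@H](CO)[C@@H](C)O1` on path 4.

What should the structures lead me to look for? The forecaster reasoned that the hydroxyl of the hydroxymethyl group would reach toward O6 as it came in on C4. It reasoned that this contact should lower the transition states of paths 1 and 2. The forecaster argued that a new carbon-carbon bond at C5 would also keep the hydroxymethyl group clear of that bond. Paths 3 and 4 would lack the contact, and they would set the hydroxymethyl group beside the forming carbon-carbon bond. The forecaster expected that both would sit above paths 1 and 2. Within the first pair, the forecaster thought that path 1 would edge below path 2, with the hydroxyl brought closer to O6. Within the second pair, the forecaster expected that path 4 would edge below path 3, with the two methyl groups kept apart in the exo form.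

Unless something else is named, an energy here is an electronic energy at ωB97M-V/def2-TZVP on geometries from B3LYP-D3(BJ)/def2-SVP in the gas phase, and a barrier is counted from the separated molecules. The four barriers: the blind forecast that the barriers would rise in the order path 1, path 2, path 4 and path 3 holds as far as the calculation tells them apart: in rising order of the barrier in electronic energy above the separated molecules at ωB97M-V/def2-TZVP//B3LYP-D3(BJ)/def2-SVP in the gas phase: path 1, 21.8 kcal/mol; path 2, 23.5 kcal/mol; path 3, 24.7 kcal/mol, and path 4, 25.5 kcal/mol, about the same.

Now I walk to each saddle point. By bond order is meant the Wiberg bond order in the IAO basis, at B3LYP-D3(BJ)/def2-SVP.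

I take path 3. The saddle point has C4-C3 at 2.04 Å and C5-O6 at 2.01 Å at the transition state of path 3. On average the two forming bonds stand at 43% of their change in bond order, with a synchronicity of 0.89 at the transition state of path 3.

Path 2 is next, with the other pairing of ends. Here the saddle point has C5-C3 at 2.08 Å and C4-O6 at 2.03 Å at the transition state of path 2. On average the two forming bonds stand at 42% of their change in bond order, with a synchronicity of 0.87 at the transition state of path 2.

Path 1 shares that pairing. I read C5-C3 at 2.04 Å and C4-O6 at 2.04 Å at the transition state of path 1. On average the two forming bonds stand at 42% of their change in bond order, with a synchronicity of 0.84 at the transition state of path 1.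

Path 4 goes back to the pairing of path 3. I read C4-C3 at 2.10 Å and C5-O6 at 1.98 Å at the transition state of path 4. On average the two forming bonds stand at 42% of their change in bond order, with a synchronicity of 0.92 at the transition state of path 4.

That is all four walked. The transition state is central in all four paths.

Now the verdict on the barriers. Path 1 is favoured over path 2, of the paths computed, and the barrier in electronic energy above the separated molecules at ωB97M-V/def2-TZVP//B3LYP-D3(BJ)/def2-SVP in the gas phase of path 1 lies 1.7 kcal/mol below that of path 2. Set beside path 3, the barrier in electronic energy above the separated molecules at ωB97M-V/def2-TZVP//B3LYP-D3(BJ)/def2-SVP in the gas phase of path 1 lies 2.9 kcal/mol below that of path 3. Set beside path 4, the barrier in electronic energy above the separated molecules at ωB97M-V/def2-TZVP//B3LYP-D3(BJ)/def2-SVP in the gas phase of path 4 lies 3.7 kcal/mol above that of path 1.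

What about the products? In the calculation, path 3 comes to a reaction energy of -29.0 kcal/mol in electronic energy between the separate, relaxed molecules of the two sides at ωB97M-V/def2-TZVP//B3LYP-D3(BJ)/def2-SVP in the gas phase on path 3. Path 2 comes to a reaction energy of -27.9 kcal/mol in electronic energy between the separate, relaxed molecules of the two sides at ωB97M-V/def2-TZVP//B3LYP-D3(BJ)/def2-SVP in the gas phase on path 2. Path 1 comes to a reaction energy of -28.5 kcal/mol in electronic energy between the separate, relaxed molecules of the two sides at ωB97M-V/def2-TZVP//B3LYP-D3(BJ)/def2-SVP in the gas phase on path 1. Path 4 comes to a reaction energy of -27.9 kcal/mol in electronic energy between the separate, relaxed molecules of the two sides at ωB97M-V/def2-TZVP//B3LYP-D3(BJ)/def2-SVP in the gas phase on path 4.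

I look at the barriers once more. For path 1 the calculation also gives a barrier on path 1 of 16.2 kcal/mol in electronic energy above the separated molecules at B3LYP-D3(BJ)/def2-SVP in the gas phase. Path 2 has a barrier on path 2 of 17.5 kcal/mol in electronic energy above the separated molecules at B3LYP-D3(BJ)/def2-SVP in the gas phase. Path 3 has a barrier on path 3 of 19.6 kcal/mol in electronic energy above the separated molecules at B3LYP-D3(BJ)/def2-SVP in the gas phase. Path 4 has a barrier on path 4 of 21.1 kcal/mol in electronic energy above the separated molecules at B3LYP-D3(BJ)/def2-SVP in the gas phase.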